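Which bonds have to be made and broken in `Cl[C:4]#[N+:3][N-:1]c1ccccc1.CO[CH:6]=[CH2:5]>>CO[C@H:6]1[C:4](Cl)=[N:3][N:1](c2ccccc2)[CH2:5]1`, and how far does its barrier depend on the kind of calculation?

The step drawn here, read from left to right, is a 1,3-dipolar cycloaddition of a nitrile imine to an alkene.

Two new bonds have to be made, C4-C6 and N1-C5, and no bond breaks outright. Two multiple bonds each give up one bond as drawn: C4-N3 is written as a triple bond in the nitrile imine and as a double bond in the product, and C6-C5 drops to a single bond.

Now take the two molecules one at a time. The nitrile imine `Cl[C:4]#[N+:3][N-:1]c1ccccc1` has a reacting chain that runs C4, N3, N1. C4 carries a chlorine atom. N3 carries the formal positive charge and has no substituent of its own. N1 carries the formal negative charge and a phenyl ring. The alkene `[CH2:5]=[CH:6]OC` is methyl vinyl ether. Its two alkene carbons differ: C6 carries the methoxy group and one hydrogen, and C5 is a methylene end with two hydrogens.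

The labels give the pairing. The chlorine-bearing carbon C4 meets the methoxy-bearing carbon C6, and the phenyl-bearing nitrogen N1 meets the methylene end C5.

The product `CO[C@@H:6]1[CH2:5][N:1](c2ccccc2)[N:3]=[C:4]1Cl` has a new five-membered ring made of C4, N3, N1, C5 and C6, and the formal charges are gone. C4 now bears its chlorine atom, the double bond to N3 and the new bond to C6. C6 is a stereocentre as drawn, with its methoxy group and one hydrogen.

Counted from the separated molecules: electronic energies, gas phase, geometries from B3LYP-D3(BJ)/def2-SVP throughout.

7.8 kcal/mol at M06-2X/def2-TZVP, 6.3 kcal/mol at ωB97M-V/def2-TZVP: this step's barrier moves by -1.5 kcal/mol between the two.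

For that change the class's median is -1.2 kcal/mol over 173 steps computed alike; eight of ten lie between -1.7 kcal/mol and -0.7 kcal/mol; this step lies inside that span.

In eight of ten or more of these steps the class's median, added to the barrier at M06-2X/def2-TZVP, gave the barrier at ωB97M-V/def2-TZVP to within 0.5 kcal/mol: on a next step of the class computed alike allow for that much.

On this step itself 7.8 kcal/mol with the median added gives 6.6 kcal/mol, 0.3 kcal/mol from the 6.3 kcal/mol at ωB97M-V/def2-TZVP: within that allowance; taken as it is, the barrier at M06-2X/def2-TZVP misses that at ωB97M-V/def2-TZVP by 1.5 kcal/mol; this step is itself among the 173 steps counted.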